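On seeing `[H]/N=[C:1](/N)[N:4](N)C[CH:3]=[O:7]` beside `[H]/N=[C:1](/N)[O:7][C@H:3]1C[N:4]1N`, the forecaster thought of a carbon that moves from nitrogen to oxygen while the same nitrogen closes a ring. What has to happen can be read off the drawn structures. C1 is the amidine carbon, bonded to N4. N4 bears an amino group and a methylene group, and that methylene group leads on to the aldehyde carbon C3 with its oxygen O7. In the product the N4-C1 bond is lost, a new bond C1-O7 joins the amidine carbon to the oxygen, and N4-C3 closes a ring of three atoms made of N4, the methylene carbon and C3. The C3-O7 bond drops to a single bond.

How would somebody without a computer size this up? The forecaster reasoned that N4, C1, O7 and C3 would have to form a cramped cyclic array with poor orbital alignment, and it reasoned that shifts through such arrays should be costly. It expected the small ring of the product to add to the price. The forecaster argued that the lone pair on N4 would be withdrawn from conjugation with the amidine unit, which should raise the cost again. The amino group on N4 was thought to help somewhat, as it should make N4 both a better nucleophile toward C3 and a tolerable leaving group from C1. From all this the forecaster concluded that the barrier would be high but still within reach of a strenuous thermal process. It judged that the transition state should lie late on the path. The forecaster pictured the departing N4-C1 contact as stretched past a single bond yet still interacting, and it pictured the incoming N4-C3 contact as still clearly longer than its final value.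

What must be known to begin with? The geometry at the saddle point, where the reacting atoms form a ring of four atoms. Take the ring-closing bond: the optimised structure has N4-C3 at 1.49 Å at the transition state, against N4-C3 at 1.45 Å at the product end of the path. The blind forecast of 1.95 Å for N4-C3 at the transition state is 0.46 Å longer than the calculated value. And the bond that has to go? It starts with N4-C1 at 1.40 Å at the reactant end of the path and is found with N4-C1 at 1.79 Å at the transition state. For this distance, the forecast of 2.05 Å for N4-C1 is 0.26 Å longer than the calculated value. The third contact of the ring shows C1-O7 at 1.85 Å.

Lengths alone do not say how far each bond has come, and that calls for a second measure. A word on it: the bond orders are of Wiberg's kind, in the IAO basis and the charges are IAO charges, at B3LYP-D3(BJ)/def2-SVP. On that measure N4-C3 has made 86% of its change in bond order at the transition state, while C1-O7 has made 42% of its change in bond order. Further, N4-C1 has made 52% of its change in bond order. Across the set, on average the three forming and breaking bonds stand at 60% of their change in bond order. Where on the path does that put the saddle point? The blind forecast that the transition state would be late holds: this is a late transition state.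

What remains is the height of the climb, and a height means nothing until its convention is fixed: barriers are counted from the minimum at the reactant end of the path; unless something else is named they are given in electronic energy, in the gas phase, at ωB97M-V/def2-TZVP//B3LYP-D3(BJ)/def2-SVP. How much does the choice of functional matter? In the calculation, with the saddle point and the minima on both sides kept as optimised at B3LYP-D3(BJ)/def2-SVP, the barrier in electronic energy above the minimum at the reactant end of the path in the gas phase comes to 70.0 kcal/mol at B3LYP-D3(BJ)/def2-SVP, 67.5 kcal/mol at M06-2X/def2-TZVP and 68.4 kcal/mol at ωB97M-V/def2-TZVP. The far side of the path ends with a reaction energy in electronic energy between the minima at the two ends of the path at ωB97M-V/def2-TZVP//B3LYP-D3(BJ)/def2-SVP in the gas phase that comes to 19.6 kcal/mol. The saddle point itself stands as a barrier of 68.4 kcal/mol in electronic energy above the minimum at the reactant end of the path at ωB97M-V/def2-TZVP//B3LYP-D3(BJ)/def2-SVP in the gas phase. On the height, the blind forecast of 40.0 kcal/mol for the barrier in electronic energy above the minimum at the reactant end of the path at ωB97M-V/def2-TZVP//B3LYP-D3(BJ)/def2-SVP in the gas phase lies 28.4 kcal/mol under the calculated value.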